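Read from the labels of `[N-:6]=[N+:4]=[O:9].COC(=O)[C:2](NC(C)=O)=[CH2:7]>>COC(=O)[C@:2]1(NC(C)=O)[N:6]=[N:4][O:9][CH2:7]1`, the bonds to be made are O9-C7 and N6-C2. As drawn, from left to right, this step is a 1,3-dipolar cycloaddition of nitrous oxide to an alkene. No bond has to be broken outright: every atom keeps the neighbours it has in the reactants, and the other changes are losses of bond multiplicity.

The nitrous oxide is a chain of three atoms, with N4 standing between N6 and O9. It is drawn with a double bond from N4 to each of its neighbours, a formal negative charge on N6 and a formal positive charge on N4. The alkene has its double bond between C2 and C7. C7 is a methylene end and bears two hydrogens. C2 bears two substituents: a methyl ester group, attached through its carbonyl carbon, and an acetamido group, attached through its nitrogen. Neither substituent has a bond on the list of changes.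

The pairing of the atoms is read directly from the labels: N6, the negatively charged end of the nitrous oxide, is joined to C2, the substituted carbon, and O9 is joined to the methylene end, C7. O9-N4 drops to a single bond, and C7-C2 drops to a single bond. N6-N4 is drawn as a double bond on both sides of the arrow.

The product holds a new ring of five atoms, running C2, N6, N4, O9, C7, and it carries no formal charges. C2 now bears four different groups, the ester group, the acetamido group, N6 and C7, and is drawn as a stereocentre of one configuration.

Barriers from the separated molecules, in electronic energy, in the gas phase, on geometries optimised at B3LYP-D3(BJ)/def2-SVP. -5.8 kcal/mol: by so much this step's barrier moves from B3LYP/def2-SVP, 32.1 kcal/mol, to B3LYP-D3(BJ)/def2-SVP, 26.3 kcal/mol. The 75 steps of its class computed alike show -5.7 kcal/mol in the median for that change, eight of ten between -6.5 kcal/mol and -4.7 kcal/mol: this step lies inside that span. For a next step of this class computed alike: add the class's median to the barrier at B3LYP/def2-SVP and allow for 1.0 kcal/mol: in eight of ten or more of these steps the sum lay that near the barrier at B3LYP-D3(BJ)/def2-SVP. For this step the sum is 26.4 kcal/mol and the barrier at B3LYP-D3(BJ)/def2-SVP 26.3 kcal/mol: 0.1 kcal/mol apart, within the allowance; without the median added the miss is 5.8 kcal/mol; this step is itself among the 75 steps counted.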